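Bonds to make and break in `CO[C:11]1=[CH:5][C@@H:10]2[O:7][C:8](=O)[C@H:4]1[C:1](C)=[C:6]2C=O>>CO[c:11]1[cH:5][cH:10][c:6](C=O)[c:1](C)[cH:4]1.O=[C:8]=[O:7]`: C4-C8 breaks, C10-O7 breaks, and no bond forms between atoms that were apart.

As drawn, from left to right, this step is a retro-Diels-Alder loss of carbon dioxide from the bicyclic adduct of a 2-pyrone and an alkyne.

Start with the reactant, `CO[C:11]1=[CH:5][C@@H:10]2[O:7][C:8](=O)[C@H:4]1[C:1](C)=[C:6]2C=O`, and walk round the labels. C4 and C10 are the bridgeheads, each carrying one hydrogen. Three two-atom bridges run between them: C11 and C5, C1 and C6, C8 and O7. Each of the three rings in the drawing is six-membered. One is all carbon (C4, C11, C5, C10, C6, C1), and the other two each run through C8 and O7.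

Now what sits where. C8 carries the carbonyl oxygen, and O7 is the ring oxygen of the same cyclic ester. The breaking bonds are therefore the two links of that ester bridge to the bridgeheads: C4-C8 joins C4 to the carbonyl carbon, and C10-O7 joins C10 to the ester oxygen.

Neighbours of C4: C11, which bears the methoxy group and is double-bonded to C5, and C1, which bears the methyl group and is double-bonded to C6. Neighbours of C10: C5, which has a hydrogen and no other substituent, and C6, which bears the formyl group. The methoxy and methyl groups therefore stand next to the C4 end of the ester bridge, and the formyl group stands next to the C10 end.

The products. C8, O7 and the carbonyl oxygen leave as carbon dioxide, `O=[C:8]=[O:7]`, and O7-C8 rises to a double bond. The six carbons left behind make up `CO[c:11]1[cH:5][cH:10][c:6](C=O)[c:1](C)[cH:4]1`, a benzene ring with the methoxy group on C11, the formyl group on C6 and the methyl group on C1. The ring hydrogens are those on C4, C5 and C10. No group and no hydrogen changes its carbon. C4-C11, C4-C1, C5-C10 and C10-C6 gain double-bond character. C11-C5 and C1-C6, the two drawn double bonds of the reactant, stand as ring bonds of the benzene in the product. In that ring the methoxy and formyl groups sit opposite each other, with the methyl group beside the formyl group.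

Counted from the minimum at the reactant end of the path, the energies are electronic, at B3LYP-D3(BJ)/def2-SVP in the gas phase; how far a bond has come is measured by the share made of its change in Wiberg bond order from end to end of the path. 12.4 kcal/mol up to the saddle point, -49.8 kcal/mol from end to end of the path. At the saddle point C4-C8 measures 1.72 Å (bond order 0.68) and C10-O7 measures 1.94 Å (bond order 0.44). There the two breaking bonds have come 37% of their way on the mean; in its class, 372 steps computed alike, the median is 39% and eight of ten lie between 36% and 41%: this step lies at the lower edge of that span, within a point of its end. Halved at the median of their reaction energies, -53.4 kcal/mol, these steps show a median of 39% at the saddle points of the more downhill half and of 39% in the other half: within a point of each other: in this class the two halves do not part; this step is of the less downhill half. Three classes computed alike, in the order of their median reaction energies, each with that median and with the median of how far the bonds have come at its saddle points: this step's class, 372 steps: -53.4 kcal/mol, 39%; an uncatalysed four-centre hydrosilylation of carbon dioxide, 44 steps: -12.1 kcal/mol, 49%; an electrocyclic ring opening of a cyclobutenone to a vinylketene, 709 steps: -1.0 kcal/mol, 59%. In 0 of every 100 steps of this step's class the bond that stands in C4-C8's place is further along at the saddle point than the one in C10-O7's, in 83 the other way round; in 17 the two are level or no call can be made; in this step C10-O7 is the further along. A next step of this step's class has 3 points to allow for around the class's median: eight of ten or more of its steps keep within that.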